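Question: how high is the barrier for the ring closure of `C[C:6](=[O:5])[CH:3]=[C:4]=[O:8]` with `[CH:7]#[C:10][Si](C)(C)C` to `Cc1cc(=O)cc([Si](C)(C)C)o1`, and from where and how is it counted?

Start with the groups on the reacting atoms. O5 is the oxygen of an acetyl group, and its carbon C6 carries a methyl group and is bonded to C3. C3 bears one hydrogen and is joined to C4, the central carbon of the ketene, whose other neighbour is O8. In the alkyne, C10 carries the trimethylsilyl group and C7 carries a hydrogen. The bonds O5-C10 and C4-C7 form, and the product has a six-membered ring with O8 left outside it.

The forecaster reasoned that C4 is strongly electrophilic, since it is flanked by the ketene oxygen and the carbon that carries the acetyl group. It reasoned that an alkyne is a sluggish partner because it must bend out of its linear shape. The acylketene was thought to be a reactive four-atom partner whose ends should already lie in a suitable arrangement. Weighing the two, the forecaster expected a climb that could still be overcome. For the reaction energy, the forecaster argued that trading a cumulated ketene and an alkyne for two new sigma bonds and a conjugated ring should release a great deal of energy.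

Before any energy, the convention: barriers are counted from the separated molecules; unless something else is named they are given in electronic energy, in the gas phase, at ωB97M-V/def2-TZVP//B3LYP-D3(BJ)/def2-SVP. For this saddle point the calculation finds a barrier of 20.5 kcal/mol in electronic energy above the separated molecules at ωB97M-V/def2-TZVP//B3LYP-D3(BJ)/def2-SVP in the gas phase. The blind forecast of 26.0 kcal/mol for the barrier in electronic energy above the separated molecules at ωB97M-V/def2-TZVP//B3LYP-D3(BJ)/def2-SVP in the gas phase came out 5.5 kcal/mol too high. The energy balance of the step is a reaction energy in electronic energy between the separate, relaxed molecules of the two sides at ωB97M-V/def2-TZVP//B3LYP-D3(BJ)/def2-SVP in the gas phase that comes to -49.1 kcal/mol. On that quantity, the blind forecast of -63.0 kcal/mol for the reaction energy in electronic energy between the separate, relaxed molecules of the two sides at ωB97M-V/def2-TZVP//B3LYP-D3(BJ)/def2-SVP in the gas phase came out 13.9 kcal/mol too low.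

Now the starting point of the count. The two partners form a complex, and taking it as the zero leads to a barrier of 25.7 kcal/mol in electronic energy above the complex of the two partners at ωB97M-V/def2-TZVP//B3LYP-D3(BJ)/def2-SVP in the gas phase. At the level of the geometries, counted from the complex of the two partners the barrier in electronic energy at B3LYP-D3(BJ)/def2-SVP in the gas phase is 8.1 kcal/mol higher than counted from the separated molecules. Keep basis-set superposition in mind: with a double-zeta basis, partners that sit close use each other's basis functions, so the complex and the saddle point both come out a few kcal/mol too low relative to the separated molecules.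

Next the level of theory, with the structures kept as they are: on the geometries optimised at B3LYP-D3(BJ)/def2-SVP, the saddle point's and those of the minima on both sides, the barrier in electronic energy above the separated molecules in the gas phase comes to 11.1 kcal/mol at B3LYP-D3(BJ)/def2-SVP, 15.8 kcal/mol at B3LYP-D3(BJ)/def2-TZVP, 21.5 kcal/mol at M06-2X/def2-TZVP, 21.5 kcal/mol at ωB97X-D/def2-TZVP and 20.5 kcal/mol at ωB97M-V/def2-TZVP. As shifts against the geometry's own level, set against B3LYP-D3(BJ)/def2-SVP, B3LYP-D3(BJ)/def2-TZVP//B3LYP-D3(BJ)/def2-SVP raises the barrier, counted from the separated molecules, by 4.7 kcal/mol, both in electronic energy in the gas phase. For the next functional, set against B3LYP-D3(BJ)/def2-SVP, M06-2X/def2-TZVP//B3LYP-D3(BJ)/def2-SVP raises the barrier, counted from the separated molecules, by 10.3 kcal/mol, both in electronic energy in the gas phase. Likewise, set against B3LYP-D3(BJ)/def2-SVP, ωB97X-D/def2-TZVP//B3LYP-D3(BJ)/def2-SVP raises the barrier, counted from the separated molecules, by 10.4 kcal/mol, both in electronic energy in the gas phase.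

The medium comes at the end. For toluene, going from the gas phase to a conductor-like polarizable continuum model of toluene at B3LYP-D3(BJ)/def2-SVP, in electronic energy, raises the barrier, counted from the separated molecules, by 2.0 kcal/mol, and going from the gas phase to the SMD (solvation model based on density) continuum model of toluene at B3LYP-D3(BJ)/def2-SVP, in electronic energy, raises the barrier, counted from the separated molecules, by 1.5 kcal/mol. For acetonitrile, going from the gas phase to a conductor-like polarizable continuum model of acetonitrile at B3LYP-D3(BJ)/def2-SVP, in electronic energy, raises the barrier, counted from the separated molecules, by 3.7 kcal/mol, and going from the gas phase to the SMD (solvation model based on density) continuum model of acetonitrile at B3LYP-D3(BJ)/def2-SVP, in electronic energy, raises the barrier, counted from the separated molecules, by 3.1 kcal/mol.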